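A: The forecaster saw the structures, the list of bonds that change, the method and the medium. It saw no energy, no length and no bond order. The reactant is `N[C-:9]1[NH+]=[N:2][NH:7][CH2:3]1`, a five-membered ring drawn with a negative formal charge on C9 and a positive one on the protonated nitrogen next to N2.

B: And the product?

A: The open chain `[H]/[N:7]=[N:2]\N[C:9](N)=[CH2:3]`, drawn without formal charges. C3-N7 breaks, and that opens the ring. In the drawing C9-C3 rises to a double bond, and N2-N7 rises to a double bond too, while the double bond between N2 and the protonated nitrogen drops to a single bond.

B: How did the reasoning run from there?

A: The forecaster pictured the lone pair on C9 pushing toward C3 while the pair of the breaking bond would stay on N7 and turn toward N2. It reasoned that both formal charges would be cancelled in one motion. The forecaster judged the amino group on C9 to be a help to the push, and it thought the protonated nitrogen would pull from the other side.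

B: Any large movement of atoms?

A: The forecaster assumed that the atoms would only separate and flatten. The forecaster concluded that a charged reactant of high energy should give a more stable neutral product over a low barrier. It expected a transition state close to the reactant, with C3-N7 stretched only moderately.

B: Then the geometry. What does the breaking bond look like?

A: The optimised structures have C3-N7 measuring 1.47 Å at the reactant end of the path and C3-N7 measuring 1.97 Å at the transition state. On that distance, the forecast of 1.95 Å for C3-N7 came out 0.02 Å too short, which counts as a hit.

B: A length alone says nothing about the electrons. What are the conventions?

A: Throughout, bond orders are Wiberg bond orders in the IAO basis and charges are IAO charges, at B3LYP-D3(BJ)/def2-SVP. The saddle point shows C3-N7 with a bond order of 0.61 at the transition state, C9-C3 with a bond order of 1.24 and N2-N7 with a bond order of 1.35.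

B: How far along is the breaking bond, then?

A: By its bond order, C3-N7 has made 40% of its change in bond order. The blind forecast that the transition state would be early holds: the saddle point is early.

B: Is there any intermediate along the way?

A: In the calculation the path has a single stage.

B: Now the energies. Counted how?

A: From here on, energies are given in electronic energy at ωB97M-V/def2-TZVP//B3LYP-D3(BJ)/def2-SVP in the gas phase, unless something else is named, and a barrier is counted from the minimum at the reactant end of the path. The ring opening comes with a -19.5 kcal/mol reaction energy in electronic energy between the minima at the two ends of the path at ωB97M-V/def2-TZVP//B3LYP-D3(BJ)/def2-SVP in the gas phase.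

B: And the height of the climb? Does the choice of functional matter?

A: Two other functionals were applied to the same structures. One of them yields a barrier of 28.3 kcal/mol in electronic energy above the minimum at the reactant end of the path at B3LYP-D3(BJ)/def2-SVP in the gas phase. Another yields a barrier of 28.2 kcal/mol in electronic energy above the minimum at the reactant end of the path at M06-2X/def2-TZVP//B3LYP-D3(BJ)/def2-SVP in the gas phase. The reference method puts the saddle point at a barrier of 28.1 kcal/mol in electronic energy above the minimum at the reactant end of the path at ωB97M-V/def2-TZVP//B3LYP-D3(BJ)/def2-SVP in the gas phase.

B: Which leaves the last item.

A: The blind forecast of 8.0 kcal/mol for the barrier in electronic energy above the minimum at the reactant end of the path at ωB97M-V/def2-TZVP//B3LYP-D3(BJ)/def2-SVP in the gas phase came out 20.1 kcal/mol too low.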